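`C[C:1](=[O:6])[CH:9](O)[NH2:7]`

This case concerns a small molecule built around two neighbouring carbons. C1 is a carbonyl carbon: it carries a methyl group and the doubly bonded O6, and it is joined to C9. C9 carries a hydroxyl group, the amino nitrogen N7 and the hydrogen H9, so every reacting atom sits on or next to this two-carbon unit. H7 is one of the two hydrogens on N7. The reaction as drawn is `C[C:1](=[O:6])[CH:9](O)[NH2:7]>>[H]/[N:7]=[C:9](\O)[CH:1](C)[OH:6]`, and in plain form it takes `CC(=O)C(N)O` to `[H]/N=C(\O)C(C)O`.

Reading across the arrow, two hydrogens change their partners. C1-H9 forms and C9-H9 breaks, so H9 passes from one carbon to its neighbour. O6-H7 forms and N7-H7 breaks, so H7 passes from the nitrogen to the oxygen. C9-N7 rises to a double bond and C1-O6 drops to a single bond. In the drawn product C1 carries the methyl group, the former H9 and a hydroxyl group made of O6 and the former H7, while C9 keeps its original hydroxyl group and bears the nitrogen with one hydrogen. At the transition state the reacting atoms form a ring of six atoms.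

From these structures alone one would expect H9 to travel as a hydride and H7 as a proton. The forecaster reasoned that the shift of H9 onto the neutral carbonyl carbon would be the demanding part. It reasoned that C1 should accept H9 only reluctantly until O6 begins to take up a proton. The lone pair on N7 and the hydroxyl group on C9 were expected to help with the departure of H9, but the forecaster assumed that they would ease the barrier only somewhat. The hydride motion was expected to lead, with the proton on N7 following once O6 had acquired alkoxide character. The forecaster pictured the transition state as reached mainly through the formation of C1-H9. The cleavage of N7-H7 would then be completed on the descent, giving a path in two stages. The forecaster judged the step roughly thermoneutral, so it concluded that the transition state should sit near the middle.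

The calculation now takes over from the structures. Unless something else is named, an energy here is an electronic energy at B3LYP-D3(BJ)/def2-SVP in the gas phase, and a barrier is counted from the minimum at the reactant end of the path. The charges are IAO charges and the bond orders are of Wiberg's kind, in the IAO basis.

The molecule can be followed through the four bonds to H9 and H7. At 1% of the stretch of the path in which the bonds change the electronic energy at B3LYP-D3(BJ)/def2-SVP in the gas phase is 19.3 kcal/mol above the minimum at the reactant end of the path, with C1-H9 at 1.76 Å (bond order 0.07), O6-H7 at 2.09 Å (0.03), C9-H9 at 1.17 Å (0.80), N7-H7 at 1.02 Å (0.87).

The next question is how high the path goes. The calculation gives a barrier of 43.6 kcal/mol in electronic energy above the minimum at the reactant end of the path at B3LYP-D3(BJ)/def2-SVP in the gas phase. Beside it stands a barrier of 46.3 kcal/mol in electronic energy above the minimum at the reactant end of the path at ωB97M-V/def2-TZVP//B3LYP-D3(BJ)/def2-SVP in the gas phase. On the height of the climb, the blind forecast of 40.0 kcal/mol for the barrier in electronic energy above the minimum at the reactant end of the path at B3LYP-D3(BJ)/def2-SVP in the gas phase was 3.6 kcal/mol too low.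

Where on the stretch does the saddle point lie? The transition state lies at 33% of the stretch of the path in which the bonds change. The four bonds there are the ones to read again. At 33% of the stretch of the path in which the bonds change the electronic energy at B3LYP-D3(BJ)/def2-SVP in the gas phase is 43.6 kcal/mol above the minimum at the reactant end of the path, with C1-H9 at 1.34 Å (bond order 0.49), O6-H7 at 1.99 Å (0.07), C9-H9 at 1.60 Å (0.29), N7-H7 at 1.03 Å (0.81). As to that position, the blind forecast that the transition state would be central does not hold: judged by how far the bond changes have come, the transition state is early.

Comparing the bonds at this point pair by pair is the next task. At the transition state, N7-H7 is less advanced than C1-H9, and C9-H9 is further along than O6-H7 at the transition state. At the transition state, N7-H7 and O6-H7 are about equally far along.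

Do the bonds change together or one after the other? The bonds at H9 are the pair to begin with. C9-H9 reaches half of its change at 24% of the stretch of the path in which the bonds change, and C1-H9 reaches half of its change at 32% of that stretch. The bonds at H7 come next in the account. N7-H7 reaches half of its change at 79% of that stretch, and O6-H7 reaches half of its change at 80% of that stretch. Along the path N7-H7 and O6-H7 change together, and along the path N7-H7 lags behind C9-H9. Regarding the sequence, the blind forecast that C1-H9 would change before N7-H7 along the path holds: along the path N7-H7 lags behind C1-H9. The forecast that the path would run in two stages does not hold: the path has a single stage.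

What is left to look at is the closing part of the stretch, where the bonds to H7 carry the interest. At 99% of the stretch of the path in which the bonds change the electronic energy at B3LYP-D3(BJ)/def2-SVP in the gas phase is 6.2 kcal/mol above the minimum at the reactant end of the path, with C1-H9 at 1.12 Å (bond order 0.89), O6-H7 at 1.00 Å (0.72), C9-H9 at 2.06 Å (0.01), N7-H7 at 1.65 Å (0.15). At 99% of that stretch the path is not yet at its end: the energy there lies 6.6 kcal/mol above the minimum at the product end of the path. The step has a reaction energy in electronic energy between the minima at the two ends of the path at B3LYP-D3(BJ)/def2-SVP in the gas phase that comes to -0.4 kcal/mol.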